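`C[n:3]1[nH][n:4][n:7][c:6]1=O`

Four atoms make up the ring in which the bonds change at the saddle point: N3, N4, N7 and C6. They belong to the reactant `C[n:3]1[nH][n:4][n:7][c:6]1=O`, a drawn ring of five members in which N3 carries the methyl group and is joined to C6, the carbonyl carbon.

What has to happen to reach `C[n:3]1[nH][n:4]1[N:7]=[C:6]=O`? N3-C6 breaks, which opens the five-membered ring at the carbonyl carbon. N3-N4 forms, which closes a three-membered ring of nitrogen atoms. C6 then hangs on N7 alone, outside the small ring, and N7 remains attached to N4. The whole step reads `C[n:3]1[nH][n:4][n:7][c:6]1=O>>C[n:3]1[nH][n:4]1[N:7]=[C:6]=O`.

At which level were the structures found? The saddle point and the minima on both sides of it were optimised at B3LYP-D3(BJ)/def2-SVP in the gas phase. The two other levels are single points on those same structures.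

What is open, then? How high is the barrier of this step, and by how much does the number differ when another level is applied to these structures?

A convention comes before any energy: unless something else is named, an energy here is an electronic energy at B3LYP-D3(BJ)/def2-SVP in the gas phase, and a barrier is counted from the minimum at the reactant end of the path.

What does the change to the next level do? The calculation finds that in electronic energy in the gas phase, the change from B3LYP-D3(BJ)/def2-SVP to M06-2X/def2-TZVP//B3LYP-D3(BJ)/def2-SVP lowers the barrier, counted from the minimum at the reactant end of the path, by 1.9 kcal/mol.

And the change to the third level, again taken from the level of the geometry? Here, in electronic energy in the gas phase, the change from B3LYP-D3(BJ)/def2-SVP to ωB97M-V/def2-TZVP//B3LYP-D3(BJ)/def2-SVP lowers the barrier, counted from the minimum at the reactant end of the path, by 3.5 kcal/mol.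

How high are the barriers themselves, in the same order of levels? For this saddle point, keeping the structures of the saddle point and of the minima on both sides as B3LYP-D3(BJ)/def2-SVP gave them, the barrier in electronic energy above the minimum at the reactant end of the path in the gas phase is 98.7 kcal/mol at B3LYP-D3(BJ)/def2-SVP, 96.8 kcal/mol at M06-2X/def2-TZVP and 95.2 kcal/mol at ωB97M-V/def2-TZVP.

How does the product end of the path stand against the reactant end? The level of the geometry yields a reaction energy of 63.7 kcal/mol in electronic energy between the minima at the two ends of the path at B3LYP-D3(BJ)/def2-SVP in the gas phase. The second level in the order has a reaction energy of 57.2 kcal/mol in electronic energy between the minima at the two ends of the path at M06-2X/def2-TZVP//B3LYP-D3(BJ)/def2-SVP in the gas phase. For the third, the computed value is a reaction energy of 59.1 kcal/mol in electronic energy between the minima at the two ends of the path at ωB97M-V/def2-TZVP//B3LYP-D3(BJ)/def2-SVP in the gas phase.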